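`C=[N:9][C:5](C)(C)[C@@H:6](C)[O:1]C`

The ring holds four atoms: C5, C6, O1 and N9. Let me write the reaction down: `C=[N:9][C:5](C)(C)[C@@H:6](C)[O:1]C>>C=[N:9][C@@H:6](C)[C:5](C)(C)[O:1]C`. I read the left side. N9 is bonded to C5. N9 also carries a double bond to a methylene carbon. C5 holds two methyl groups. C6 is bonded to C5 and holds one methyl group and one hydrogen. O1 is bonded to C6. O1 carries a methyl group of its own.

Now the right side. N9 is bonded to C6. O1 is bonded to C5. The methyl groups and the hydrogen stay where they were. So the nitrogen and the oxygen swap carbons. I commit to the list of changes. C6-O1 breaks. C5-N9 breaks. C6-N9 forms. C5-O1 forms. Two bonds break and two bonds form, all of them in the ring.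

I fix my terms now. Barriers are counted from the minimum at the reactant end of the path; unless something else is named they are given in electronic energy, in the gas phase, at B3LYP-D3(BJ)/def2-SVP. Bond orders are Wiberg bond orders in the IAO basis and charges are IAO charges.

I look at the two bonds that must break, C6-O1 and C5-N9, and at the two new contacts, C6-N9 and C5-O1. 23% into the stretch of the path in which the bonds change, the electronic energy at B3LYP-D3(BJ)/def2-SVP in the gas phase stands at 60.9 kcal/mol above the minimum at the reactant end of the path; C6-N9 is 2.41 Å long (bond order 0.04), C5-O1 is 2.24 Å long (0.05), C6-O1 is 1.67 Å long (0.76), C5-N9 is 2.06 Å long (0.66).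

I move on to the top of the path. How high is the saddle point? The calculation puts it at an 89.2 kcal/mol barrier in electronic energy above the minimum at the reactant end of the path at B3LYP-D3(BJ)/def2-SVP in the gas phase. Beside it I place a 96.3 kcal/mol barrier in electronic energy above the minimum at the reactant end of the path at ωB97M-V/def2-TZVP//B3LYP-D3(BJ)/def2-SVP in the gas phase.

Where does the transition state lie? The transition state lies at 51% of the stretch of the path in which the bonds change. Judged by how far the bond changes have come at the transition state, 50% on average (under 40% early, over 60% late), the transition state is central; the per cent of the stretch says where it lies on the way, which is another measure.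

Which of the two new bonds has come further at the transition state? C5-O1 and C6-N9 are about equally far along at the transition state.

Now I take each carbon of the ring in turn. On C5, how do C5-N9 and C5-O1 stand at the transition state? At the transition state, C5-N9 is further along than C5-O1. On C6, how do C6-O1 and C6-N9 stand there? At the transition state, C6-N9 is less advanced than C6-O1.

I note the shape of the whole path. The path runs in one stage.

Do the four bonds change together or one after the other? Along the path C6-N9 lags behind C5-N9, and along the path C5-O1 lags behind C5-N9.

I want the midpoint of each bond as well. C5-N9 is half changed at 36% of the stretch of the path in which the bonds change, and C6-O1 is half changed at 43% of that stretch. C6-N9 is half changed at 62% of that stretch, and C5-O1 is half changed at 63% of that stretch.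

I return to the ring and read C6-N9 and C5-O1, the two new bonds, beside C6-O1 and C5-N9. 99% into the stretch of the path in which the bonds change, the electronic energy at B3LYP-D3(BJ)/def2-SVP in the gas phase stands at 25.9 kcal/mol above the minimum at the reactant end of the path; C6-N9 is 1.60 Å long (bond order 0.92), C5-O1 is 1.69 Å long (0.81), C6-O1 is 2.34 Å long (0.02), C5-N9 is 2.46 Å long (0.01).

At 99% of that stretch the path is not yet at its end: the energy there lies 26.7 kcal/mol above the minimum at the product end of the path. The calculation gives a reaction energy of -0.8 kcal/mol in electronic energy between the minima at the two ends of the path at B3LYP-D3(BJ)/def2-SVP in the gas phase.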